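How high is the barrier when the chlorinated phenyl ring on this molecule turns over? Here is the drawing: `Cn1c(-c2ccc(CN3CCCC3)cc2)nc2o[n:3][c:1](-[c:8]3[c:5]([Cl:4])ccc[cH:7]3)[c:9]2c1=[O:6]`

Reading it through, a six-membered ring carries a methyl on nitrogen, a carbonyl with O6, and a phenyl ring whose far end holds a pyrrolidine on a methylene link. Fused to it at C9 is a five-membered ring with an oxygen and N3 side by side, and C1 of that ring carries the chlorinated phenyl ring through C8. The moving part is the bond C8-C1. Both geometries and energies rest on a neural network potential, OrbMol v2. Start and end are drawn alike, with every bond kept. What happens here is the passage of two linked aromatic rings through one plane. Around C8-C1, C9 belongs to a fused ring, N3 is bare, C5 bears a chlorine and C7 bears a hydrogen. In the flat form C5 lines up with N3, and C7 with C9.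

The forecaster, with only the drawing and the motion to go on, judged the chlorine side the costliest, though milder than beside a carbon bearing hydrogen, since N3 carries no substituent and the five-membered ring splays its outer angles apart. Even so, it reckoned that the chlorine lone pairs pressed against the nitrogen lone pair added both crowding and electrostatic repulsion. On the other side it saw the hydrogen on C7 meeting O6, with the wide outer angle at the ring fusion keeping the oxygen from being a severe obstacle and the polarized hydrogen gaining some weak attraction. That contact still looked short, however, and the chlorine contact pushed the phenyl ring toward the carbonyl, so it counted a modest strain that partly offset the attraction. Conjugation regained in the flat form and angles free to bend were taken to trim the barrier a little. It settled on a twisted minimum, steeper than in a simple phenyl heteroaryl on account of the chlorine and carbonyl, and a moderate crossing through the flat form.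

Now for the numbers. Gas-phase electronic energy is meant, measured from the starting minimum. The computation finds a 2.9 kcal/mol barrier. The path began from one initial conformer. The end minus the start is 0.1 kcal/mol, too little to call one the lower. On the barrier the forecaster said 5.5 kcal/mol, which is 2.6 kcal/mol too high.

On to the geometry along the path. The angle between the two ring planes reads 0° in the transition structure, against about 50° in the form it leaves and about 50° in the form it reaches. On the twist at the start the forecaster offered 52°, which is about 2° too wide. The torsion angle C5-C8-C1-C9 measures 180° in the transition structure. C8-C1 is 1.48 Å at all three points. The angle C8-C1-N3 is 122° in the form it leaves, 120° at the transition state and 121° in the form it reaches.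

Next come the contacts the forecaster worried about. Where C5 passes N3, the nearest approach is Cl4···N3 at 2.85 Å. Where C7 passes C9, the nearest approach is H7···O6 at 1.98 Å. A word on method belongs in these notes too. The potential was built to copy ωB97M-V/def2-TZVPD. One limit goes at the bottom of the page. Only this passage was computed, not the one that brings C5 past C9.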